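Look at what sits on the reacting atoms in this reaction: `O=[C:9]=[CH:1]F.C1CC([CH:3]=[O:2])C1>>O=[C:9]1[C@H:1](F)[C@@H:3](C2CCC2)[O:2]1`. The first molecule is a ketene. Its central carbon, C9, stands between two double bonds, one to its own oxygen and one to C1, and C1 carries a fluorine and a hydrogen. The second molecule is an aldehyde. C3 carries a hydrogen and a cyclobutyl ring and has a double bond to O2. So what do you find right next to the reacting carbons? You find fluorine directly on C1 and the cyclobutyl ring directly on C3.

What has to happen to turn these two molecules into the product? Read the product ring round: C9, C1, C3, O2 and back to C9. Two of those links are old and two are new. C1-C9 and C3-O2 are present in the starting molecules; C1-C3 is a new bond, and C9-O2 is a new bond. And the double bonds? C1-C9 drops to a single bond. C3-O2 drops to a single bond as well. The oxygen on C9 outside the ring keeps its double bond, so C9 ends up as the carbonyl carbon of a lactone. The product has a four-membered ring of three carbons and one oxygen.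

What about the substituents? The fluorine stays on C1 and the cyclobutyl ring stays on C3. Each of these two carbons now bears four different groups: C1 has fluorine, hydrogen, C9 and C3, and C3 has the cyclobutyl ring, hydrogen, O2 and C1. All four bond changes belong to the same step, so one saddle point stands between the two molecules and the product. How high is it?

No structure was relaxed in a solvent: each number there rests on single points at the gas-phase geometries and is set against the gas phase; energies are electronic, at B3LYP-D3(BJ)/def2-SVP, the barrier counted from the complex of the two partners; 0.5 kcal/mol or less counts as about the same. For this step the calculation gives a barrier of 14.7 kcal/mol in the gas phase. With the conductor-like model, acetonitrile lowers the barrier by 2.6 kcal/mol; toluene lowers it by 1.3 kcal/mol. With SMD, acetonitrile lowers the barrier by 3.3 kcal/mol; toluene lowers it by 1.7 kcal/mol. Between the conductor-like model and SMD the barrier differs most for acetonitrile: by 0.7 kcal/mol, SMD's being the lower. By charge is meant the IAO charge. C1 and C9 are the two carbons of the ketene, C3 is the aldehyde carbon and O2 is the aldehyde oxygen; C1-C3 and C9-O2 are the new bonds, and C1-C9 and C3-O2 each drop to a single bond. The labelled atoms bear about as much charge, whatever its sign, at the transition state as at the reactant end of the path. Take 100 steps computed alike whose labelled atoms bear about as much charge, signs aside, at the transition state: acetonitrile in the conductor-like model lowers the barrier in 51 of them, leaves it about the same in 33 and raises it in 16; this step is among the 51 with the lower barrier; in SMD acetonitrile lowers this step's barrier.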